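`C[C:1](=[CH2:3])/[CH:5]=[CH:6]/Cl.CNC(=O)[CH:9]=[CH2:4]`

Two bonds have to be made: C3-C9 forms and C6-C4 forms, joining the termini of the diene `[CH2:3]=[C:1](C)/[CH:5]=[CH:6]/Cl` to the two alkene carbons of the acrylamide `[CH2:4]=[CH:9]C(=O)NC`. In the same step C3-C1, C5-C6 and C9-C4 each drop to a single bond, while C1-C5 rises to a double bond. The product `CNC(=O)[C@H:9]1[CH2:3][C:1](C)=[CH:5][C@@H:6](Cl)[CH2:4]1` is a cyclohexene that carries the methyl group on C1, the chlorine on C6 and the amide group on C9. At the saddle point the reacting atoms form a ring of six atoms, with the diene s-cis and the approach endo. How high does this one saddle point lie? Which number is meant by its barrier, and from where is it counted? A convention has to be fixed before any value is quoted: the level is ωB97M-V/def2-TZVP//B3LYP-D3(BJ)/def2-SVP in the gas phase and the energies are given in electronic energy, unless something else is named; a barrier is counted from the separated molecules. For the bare climb the calculation finds a barrier of 18.0 kcal/mol in electronic energy above the separated molecules at ωB97M-V/def2-TZVP//B3LYP-D3(BJ)/def2-SVP in the gas phase. The kind of energy is varied next. With the vibrational ground state included, the same saddle point has a barrier of 19.5 kcal/mol in electronic energy with zero-point energy above the separated molecules at ωB97M-V/def2-TZVP//B3LYP-D3(BJ)/def2-SVP in the gas phase. The thermal terms lead to a barrier of 18.8 kcal/mol in enthalpy above the separated molecules at ωB97M-V/def2-TZVP//B3LYP-D3(BJ)/def2-SVP in the gas phase. What does the step to free energy do? Computed with all vibrations harmonic, the result is a barrier of 32.8 kcal/mol in free energy (harmonic, 1 atm) above the separated molecules at ωB97M-V/def2-TZVP//B3LYP-D3(BJ)/def2-SVP in the gas phase. In the treatment of low modes after Grimme the entropy of every vibration is placed between that of a harmonic oscillator and that of a free rotor, the softer the vibration the closer to the rotor, while zero-point energy and enthalpy remain harmonic. With this treatment the optimised structures yield a barrier of 33.5 kcal/mol in free energy (low modes after Grimme, 1 atm) above the separated molecules at ωB97M-V/def2-TZVP//B3LYP-D3(BJ)/def2-SVP in the gas phase. A change of the standard state turns this into a barrier of 31.6 kcal/mol in free energy (low modes after Grimme, 1 M) above the separated molecules at ωB97M-V/def2-TZVP//B3LYP-D3(BJ)/def2-SVP in the gas phase. The starting point of the count remains. From which other point can the climb be counted? The step then has a barrier of 22.1 kcal/mol in electronic energy above the complex of the two partners at ωB97M-V/def2-TZVP//B3LYP-D3(BJ)/def2-SVP in the gas phase. The corresponding free energy value is a barrier of 25.7 kcal/mol in free energy (harmonic, 1 atm) above the complex of the two partners at ωB97M-V/def2-TZVP//B3LYP-D3(BJ)/def2-SVP in the gas phase. How far apart do the two zeros lie at the level of the geometries? There, counted from the complex of the two partners the barrier in electronic energy at B3LYP-D3(BJ)/def2-SVP in the gas phase is 5.9 kcal/mol higher than counted from the separated molecules. One caution: in a basis of this size each partner borrows the other's basis functions once the two are close, which lowers the complex and the transition state by a few kcal/mol against the separated molecules (basis-set superposition).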